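The question is how far along its path the saddle point of the step `C[C:4](=[O:8])[C:1](c1ccco1)=[C:6]=[O:3].[CH:5]#[CH:10]>>C[c:4]1[o:8][cH:5][cH:10][c:6](=[O:3])[c:1]1-c1ccco1` lies, how that position goes with the reaction energy, and whether this step goes with its class.

Start with the groups at the reacting atoms as drawn. C4 is a carbonyl carbon: it bears a methyl group, carries O8 as its carbonyl oxygen, and is bound to C1. C1 bears a furan ring, attached through the ring carbon next to the furan oxygen. C1 has three neighbours: C4, that furan carbon and C6. C6 is the central carbon of the ketene unit, doubly bound to C1 and to O3, and it bears no other group. The second molecule is acetylene: C5 and C10 are joined by a triple bond, and each bears one hydrogen and nothing else. The furan ring stands next to the reacting atoms and is drawn the same on both sides.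

As drawn, from left to right, this step is a [4+2] cycloaddition of an alpha-oxoketene with an alkyne to a 4H-pyran-4-one.

What the step does can be read from the labels. O8 and C6 are the two ends of the chain O8, C4, C1, C6, and C5 and C10 are the two ends of the alkyne. Two bonds form: O8-C5 joins the carbonyl oxygen to one alkyne carbon, and C6-C10 joins the ketene carbon to the other. These two new bonds close a ring of six atoms in the product: C4, O8, C5, C10, C6 and C1. Within that ring the drawn bonds shift. O8-C4, a double bond in the reactant, drops to a single bond. C1-C6, also double in the reactant, drops to a single bond. C4-C1, single in the reactant, rises to a double bond. C5-C10 goes from a triple bond to a double bond. O3 stays on C6 as a carbonyl oxygen outside the ring. In the product the methyl group stands on C4, next to the ring oxygen O8, the furan ring stands on C1, between C4 and C6, and C5 and C10 each keep their hydrogen. All the atoms of both reactants end in the one product.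

A bond's progress is the share made of its change in Wiberg bond order from end to end of the path; the energies, electronic, in the gas phase, at B3LYP-D3(BJ)/def2-SVP, count from the complex of the two partners. 20.5 kcal/mol up to the saddle point, -60.5 kcal/mol from end to end of the path. At the saddle point O8-C5 measures 2.19 Å (bond order 0.19) and C6-C10 measures 2.05 Å (bond order 0.34). The 102 steps of its class, computed alike, have a median of 24% for how far the two forming bonds have come at the saddle point, and eight of ten lie between 15% and 27%; here it is 24% on the mean: this step lies inside that span. Up to a reaction energy of -58.8 kcal/mol, their median, these steps make up the more downhill half, with saddle points at a median of 21%; the other half at 26%: in this class the bonds have come less far at the saddle points of the more downhill steps; this step is of the more downhill half. Its class beside two others computed alike, in the order of their median reaction energies; each gives that median and the median of how far the bonds have come at the saddle points: this step's own class, 102 steps: -58.8 kcal/mol, 24%; 53 steps of the kind a [2+2] cycloaddition of a ketene with an alkene to a cyclobutanone: -28.4 kcal/mol, 41%; 215 steps of the kind a loss of dinitrogen from a 2,5-disubstituted tetrazole to a nitrile imine: +18.9 kcal/mol, 68%. Of every 100 steps of this step's class 0 have the bond in O8-C5's place further along at the saddle point, 81 the one in C6-C10's place, and in 19 the two are level or no call can be made; in this step C6-C10 is the further along. A next step of this step's class has 9 points to allow for around the class's median: eight of ten or more of its steps keep within that; less far the more downhill that next step is.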